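Here, on our board, is what the forecaster had in front of it: `CC(=O)OC[C:6](=[CH2:8])[CH2:3][S@@:1](C)=[O:2]>>CC(=O)OC[C:6]([CH2:8][O:2][S:1]C)=[CH2:3]`. The step drawn here, read from left to right, is a [2,3]-sigmatropic rearrangement of an allylic sulfoxide or selenoxide (the Mislow-Evans type). The forecaster reasoned that the whole change should run as one shift around a cyclic array of S1, O2, C8, C6 and C3.

Let us read those atoms off the drawing ourselves. On the left, S1 carries a methyl group and O2, and it is joined to C3. C3 is joined to C6, and C6 carries the acetoxymethyl group and the double bond to C8. On the right, O2 sits on C8, and S1 hangs on O2 with its methyl group. So C8-O2 forms and C3-S1 breaks, while C6-C3 rises to a double bond, C8-C6 drops to a single bond and S1-O2 drops to a single bond.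

Now we follow the forecaster's thinking from there. It reasoned that the methyl group on S1 should stay a spectator. The forecaster mistakenly judged the acetoxymethyl group on C6 to be remote from the bond changes, though it sits directly on the rearranging allyl unit, and so expected it to leave the barrier close to that of a plain allyl methyl sulfoxide. The forecaster assumed that the strong sulfur-oxygen bond would make the sulfoxide the more stable partner. It reasoned that an uphill step should put the saddle point roughly midway. The forecaster expected C3-S1 to be stretched past its normal length and C8-O2 to be partly formed but still long. It concluded that the two bond changes should progress together, and that the transition state should be central. The forecaster reasoned that the gas phase would leave the sulfoxide with no solvent to stabilize it, and that the barrier should land in the usual range for this kind of shift.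

With that on the board, we turn to the calculation and begin with the saddle point, which it locates with a single imaginary frequency of 280i cm-1. Of the stretching of the two forming and breaking bonds in the imaginary mode, C8-O2 makes up 71%.

How far has the new bond come? The bond ends up with a C8-O2 distance of 1.44 Å at the product end of the path. The optimised saddle point shows a C8-O2 distance of 2.05 Å at the transition state. The forecast of 2.05 Å for C8-O2 was exactly right, which counts as a hit.

Now we look at the bond that breaks. It starts out with a C3-S1 distance of 1.89 Å at the reactant end of the path. The same optimised structure then has a C3-S1 distance of 2.52 Å at the transition state. The forecast of 2.30 Å for C3-S1 was 0.22 Å too short.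

Distances alone give us no common scale for a forming and a breaking bond, so we bring in a second measure: charges are IAO charges and bond orders are Wiberg bond orders in the IAO basis, at B3LYP-D3(BJ)/def2-SVP. The two reacting bonds appear as C8-O2 with a bond order of 0.38 at the transition state and C3-S1 with a bond order of 0.34. Around the ring we find C6-C3 with a bond order of 1.46, C8-C6 with a bond order of 1.43 and S1-O2 with a bond order of 1.16. C8-O2 stands at 40% of its change in bond order. C3-S1 stands at 59% of its change in bond order. On average the two forming and breaking bonds stand at 49% of their change in bond order, with a synchronicity of 0.81 at the transition state. On the position of the saddle point along the path, the blind forecast that the transition state would be central holds: the transition state is central. Setting the two reacting bonds side by side, at the transition state, C8-O2 is less advanced than C3-S1.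

Let us also write the charges of the sulfur and the oxygen on the board. The sulfur atom carries 1.03 e on S1 at the reactant end of the path, and then 0.65 e on S1 at the transition state. The oxygen atom carries -0.88 e on O2 at the reactant end of the path, and then -0.68 e on O2 at the transition state.

What remains is the energy, and we fix our convention for it now: energies are given in electronic energy with zero-point energy at ωB97M-V/def2-TZVP//B3LYP-D3(BJ)/def2-SVP in the gas phase, unless something else is named, and a barrier is counted from the reactant at its lowest located minimum. Across the whole step the calculation has a reaction energy of 1.8 kcal/mol in electronic energy with zero-point energy between the separate, relaxed molecules of the two sides at ωB97M-V/def2-TZVP//B3LYP-D3(BJ)/def2-SVP in the gas phase.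

Now for the climb itself. Keeping the structures of the saddle point and of the minima on both sides as B3LYP-D3(BJ)/def2-SVP gave them, the barrier in electronic energy with zero-point energy above the reactant at its lowest located minimum in the gas phase is 14.9 kcal/mol at B3LYP-D3(BJ)/def2-SVP, 16.2 kcal/mol at B3LYP/6-31G(d), 22.3 kcal/mol at ωB97X-D/6-311+G(d,p), 20.8 kcal/mol at ωB97X-D/def2-SVP and 28.0 kcal/mol at ωB97M-V/def2-TZVP. The blind forecast of 24.0 kcal/mol for the barrier in electronic energy with zero-point energy above the reactant at its lowest located minimum at ωB97M-V/def2-TZVP//B3LYP-D3(BJ)/def2-SVP in the gas phase was 4.0 kcal/mol too low.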